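Start with what is on the paper, the way you would size up two coupling partners before planning a ring synthesis. One partner, `CC(=O)/[CH:7]=[N+:4](/C)[CH2-:6]`, carries an acetyl group on C7 and a methyl group on N4, and C6 has only hydrogens on it. The other, `O=[N+]([O-])[CH:3]=[CH2:2]`, carries its nitro group on C3, and C2 is a plain methylene end. The dipole reacts through C6 and C7, the alkene through C2 and C3, and each path forms two new carbon-carbon bonds and closes a five-membered ring. On every path C2-C3 drops to a single bond, and so does N4-C7.

The four reacting carbons can pair in two ways. Joining C7 to C3 and C6 to C2 puts the two substituted carbons next to each other in the ring, and these are the bonded paths: `CC(=O)/[CH:7]=[N+:4](/C)[CH2-:6].O=[N+]([O-])[CH:3]=[CH2:2]>>CC(=O)[C@H:7]1[N:4](C)[CH2:6][CH2:2][C@@H:3]1[N+](=O)[O-]`. Joining C7 to C2 and C6 to C3 keeps them apart, and these are the apart paths: `CC(=O)/[CH:7]=[N+:4](/C)[CH2-:6].O=[N+]([O-])[CH:3]=[CH2:2]>>CC(=O)[C@@H:7]1[N:4](C)[CH2:6][C@@H:3]([N+](=O)[O-])[CH2:2]1`. Each pairing can be reached in two shapes. In the endo shape the nitro group points to the side of the dipole's middle atom, and in the exo shape it points away from it. The exo bonded path ends at `CC(=O)[C@@H]1[C@H]([N+](=O)[O-])CCN1C`, and the exo apart path ends at `CC(=O)[C@H]1C[C@@H]([N+](=O)[O-])CN1C`. That makes four rival paths from one pair of starting molecules.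

The forecaster reasoned that the acetyl group would pull charge from C7 and leave C6 as the nucleophilic end of the dipole. It reasoned that the nitro group would make C2 the electrophilic end of the alkene. The forecaster argued that the best match would join C6 to C2 and C7 to C3. The forecaster expected that both apart paths would have the taller barriers. Within each pairing the forecaster thought that the endo contact of the nitro group with the dipole would be attractive and that this would outweigh its cost. The forecaster expected that the barriers would rise in this order: endo bonded, exo bonded, endo apart, exo apart.

Unless the sentence names something else, read every energy as electronic energy at ωB97M-V/def2-TZVP on geometries from B3LYP-D3(BJ)/def2-SVP in the gas phase and every barrier as measured from the separated molecules. The blind forecast that the barriers would rise in the order the endo substituted carbons bonded path, the exo substituted carbons bonded path, the endo substituted carbons apart path and the exo substituted carbons apart path does not hold: in rising order of the barrier in electronic energy above the separated molecules at ωB97M-V/def2-TZVP//B3LYP-D3(BJ)/def2-SVP in the gas phase: the endo substituted carbons bonded path, -5.2 kcal/mol, and the endo substituted carbons apart path, -5.0 kcal/mol, about the same; the exo substituted carbons bonded path, -0.9 kcal/mol, and the exo substituted carbons apart path, -0.5 kcal/mol, about the same.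

Now the gaps, one pair of paths at a time. Between the two endo paths, the barrier in electronic energy above the separated molecules at ωB97M-V/def2-TZVP//B3LYP-D3(BJ)/def2-SVP in the gas phase of the endo substituted carbons apart path and that of the endo substituted carbons bonded path lie 0.2 kcal/mol apart, which counts as about the same. For this pair, the endo substituted carbons bonded path and the endo substituted carbons apart path lie too close to name a winner. Staying with the bonded pairing, the barrier in electronic energy above the separated molecules at ωB97M-V/def2-TZVP//B3LYP-D3(BJ)/def2-SVP in the gas phase of the exo substituted carbons bonded path lies 4.3 kcal/mol above that of the endo substituted carbons bonded path. Across both changes of pairing and shape, the barrier in electronic energy above the separated molecules at ωB97M-V/def2-TZVP//B3LYP-D3(BJ)/def2-SVP in the gas phase of the endo substituted carbons bonded path lies 4.7 kcal/mol below that of the exo substituted carbons apart path. The whole series spans a range of 4.7 kcal/mol between the lowest and the highest value of the barrier in electronic energy above the separated molecules at ωB97M-V/def2-TZVP//B3LYP-D3(BJ)/def2-SVP in the gas phase in the series.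

Next, what the two new bonds look like at each transition state. For the progress of each bond, bond orders are Wiberg bond orders in the IAO basis, at B3LYP-D3(BJ)/def2-SVP. Overall, the transition state is early in all four paths.

Take the bonded pairing. In the optimised structure, C7-C3 at the transition state of the endo substituted carbons bonded path, 2.66 Å, is longer than C6-C2, 2.27 Å. On the same path, C7-C3 stands at 10% of its change in bond order at the transition state of the endo substituted carbons bonded path, and C6-C2 stands at 27% of its change in bond order. At the transition state of the endo substituted carbons bonded path, C7-C3 is less advanced than C6-C2.

The exo partner of that path comes next. Its geometry is this: C7-C3 at the transition state of the exo substituted carbons bonded path, 2.72 Å, is longer than C6-C2, 2.28 Å. Along the same lines, C7-C3 stands at 15% of its change in bond order at the transition state of the exo substituted carbons bonded path, and C6-C2 stands at 32% of its change in bond order. Here too, at the transition state of the exo substituted carbons bonded path, C7-C3 is less advanced than C6-C2.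

Turn then to the apart pairing, where the new bonds are C7-C2 and C6-C3. On the endo side, C6-C3 at the transition state of the endo substituted carbons apart path, 2.45 Å, is longer than C7-C2, 2.24 Å. The bond orders give this: C7-C2 stands at 31% of its change in bond order at the transition state of the endo substituted carbons apart path, and C6-C3 stands at 20% of its change in bond order.

On the exo side, C7-C2 at the transition state of the exo substituted carbons apart path, 2.35 Å, is shorter than C6-C3, 2.46 Å. Again from the bond orders, C7-C2 stands at 29% of its change in bond order at the transition state of the exo substituted carbons apart path, and C6-C3 stands at 22% of its change in bond order.

The functional used for the geometries gives its own set of barriers. The first path has a barrier of -11.6 kcal/mol in electronic energy above the separated molecules at B3LYP-D3(BJ)/def2-SVP in the gas phase on the endo substituted carbons bonded path. Beside it stands a barrier of -9.5 kcal/mol in electronic energy above the separated molecules at B3LYP-D3(BJ)/def2-SVP in the gas phase on the endo substituted carbons apart path. Next comes a barrier of -7.4 kcal/mol in electronic energy above the separated molecules at B3LYP-D3(BJ)/def2-SVP in the gas phase on the exo substituted carbons bonded path. The set closes with a barrier of -4.7 kcal/mol in electronic energy above the separated molecules at B3LYP-D3(BJ)/def2-SVP in the gas phase on the exo substituted carbons apart path.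

Now the reaction energies. In rising order of the reaction energy in electronic energy between the separate, relaxed molecules of the two sides at ωB97M-V/def2-TZVP//B3LYP-D3(BJ)/def2-SVP in the gas phase: the exo substituted carbons apart path, -60.9 kcal/mol, and the endo substituted carbons bonded path, -60.0 kcal/mol, about the same; the endo substituted carbons apart path, -58.9 kcal/mol, and the exo substituted carbons bonded path, -58.1 kcal/mol, about the same.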